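In the diene `[CH2:7]=[CH:3]/[CH:2]=[CH:5]/C`, C5 carries a methyl group and C7 is an unsubstituted methylene end. In the quinone `O=C1C=CC(=O)[C:1](F)=[CH:4]1`, C1 bears the fluorine, C4 bears a hydrogen, and each of the two is joined to a carbonyl carbon. Two bonds form, C7-C4 and C5-C1. C3-C2 rises to a double bond, while C7-C3, C2-C5 and C4-C1 each drop to a single bond. The product is `C[C@@H]1C=CC[C@@H]2C(=O)C=CC(=O)[C@]12F`, and the reacting atoms form a ring of six atoms in an endo transition state.

The forecaster reasoned that the two carbonyl groups and the fluorine should make the quinone eager to take up electron density from the methyl-bearing diene. That pairing was expected to keep the barrier down. The forecaster thought that the meeting of methyl group and fluorine at one end would add something to the climb. For the reaction energy, the forecaster argued that the exchange of two pi bonds for two sigma bonds should release much energy, and that fluorine would prefer a saturated carbon.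

A convention comes before any energy: energies are given in electronic energy at ωB97M-V/def2-TZVP//B3LYP-D3(BJ)/def2-SVP in the gas phase, unless something else is named, and a barrier is counted from the separated molecules. For the saddle point the calculation finds a barrier of 13.4 kcal/mol in electronic energy above the separated molecules at ωB97M-V/def2-TZVP//B3LYP-D3(BJ)/def2-SVP in the gas phase. On the height of the climb, the blind forecast of 15.0 kcal/mol for the barrier in electronic energy above the separated molecules at ωB97M-V/def2-TZVP//B3LYP-D3(BJ)/def2-SVP in the gas phase came out 1.6 kcal/mol too high, which counts as a hit. The adduct is reached with a reaction energy of -43.1 kcal/mol in electronic energy between the separate, relaxed molecules of the two sides at ωB97M-V/def2-TZVP//B3LYP-D3(BJ)/def2-SVP in the gas phase. The blind forecast of -38.0 kcal/mol for the reaction energy in electronic energy between the separate, relaxed molecules of the two sides at ωB97M-V/def2-TZVP//B3LYP-D3(BJ)/def2-SVP in the gas phase came out 5.1 kcal/mol too high.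

The same saddle point carries other numbers once the kind of energy changes. With vibrations in their ground state included, going from electronic energy to electronic energy with zero-point energy at B3LYP-D3(BJ)/def2-SVP in the gas phase raises the barrier, counted from the separated molecules, by 1.7 kcal/mol. One step on, going from electronic energy to enthalpy at B3LYP-D3(BJ)/def2-SVP in the gas phase moves the barrier, counted from the separated molecules, by 0.8 kcal/mol, which counts as about the same. The free energy of activation is the difference in free energy between the transition state and the chosen starting point, and it is the quantity that enters a rate expression. In the harmonic treatment, going from electronic energy to free energy (harmonic, 1 atm) at B3LYP-D3(BJ)/def2-SVP in the gas phase raises the barrier, counted from the separated molecules, by 15.6 kcal/mol. With the low modes treated after Grimme and the standard state changed, the result is a barrier of 27.4 kcal/mol in free energy (low modes after Grimme, 1 M) above the separated molecules at ωB97M-V/def2-TZVP//B3LYP-D3(BJ)/def2-SVP in the gas phase.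

The starting point of the count remains. The two partners form a complex ahead of the saddle point, and counting from it yields a barrier of 17.8 kcal/mol in electronic energy above the complex of the two partners at ωB97M-V/def2-TZVP//B3LYP-D3(BJ)/def2-SVP in the gas phase. In the same treatment of low modes and standard state, the complex as zero leaves a barrier of 20.0 kcal/mol in free energy (low modes after Grimme, 1 M) above the complex of the two partners at ωB97M-V/def2-TZVP//B3LYP-D3(BJ)/def2-SVP in the gas phase.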